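Start with what hangs on the ring in `C[C@@H:8]1[CH:7]=[C:3](c2ccncc2)[CH2:1][N:2]=[N:9]1`, since that is all a chemist has before any computing. C8 carries a methyl group and one hydrogen, and it is bonded to N9. C7, next to it, carries one hydrogen and is joined by a double bond to C3. C3 carries the pyridyl group. C1 is a methylene end with only its two hydrogens, and it is bonded to N2. N2 and N9 are joined by a double bond, and neither nitrogen carries a substituent. The ring as drawn has six members. The two ring carbons bonded to nitrogen are plainly not alike: one bears a methyl group, the other only hydrogens.

The reaction as drawn runs `C[C@@H:8]1[CH:7]=[C:3](c2ccncc2)[CH2:1][N:2]=[N:9]1>>C/[CH:8]=[CH:7]/[C:3](c1ccncc1)=[CH2:1].[N:2]#[N:9]`.

The step drawn here, read from left to right, is a retro-Diels-Alder loss of dinitrogen from a 3,6-dihydropyridazine to a diene.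

Reading the two sides against each other, C8-N9 breaks and C1-N2 breaks. C8-C7 rises to a double bond, C3-C1 rises to a double bond, and C7-C3 drops to a single bond. N2-N9 ends up as the triple bond of dinitrogen. The methyl group stays on C8 and the pyridyl group stays on C3.

The forecaster reasoned from these structures alone. It reasoned that the departure of dinitrogen would make the step strongly exothermic. It expected an early transition state for that reason. It expected one stage and no intermediate. The forecaster reasoned that a stretching C8-N9 would leave radical or cationic character on C8. It thought the methyl group would help there. It reasoned that this character would spread through C7 onto C3 for the pyridyl group to take up. The forecaster reasoned that a stretching C1-N2 would get less help from the pyridyl group and that C1 would offer only hydrogens. The forecaster concluded that C8-N9 would change before C1-N2. It pictured the second bond following with no barrier of its own. The forecaster reasoned that the stability of dinitrogen would keep the barrier down and that the pyridyl and methyl groups would lower it further.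

Now to the calculation, which follows the atoms from the reactant end of the path to the product end. Barriers are counted from the minimum at the reactant end of the path; unless something else is named they are given in electronic energy, in the gas phase, at B3LYP-D3(BJ)/def2-SVP. The bond orders are of Wiberg's kind, in the IAO basis and the charges are IAO charges.

On the climb, the two carbon-nitrogen bonds in the ring are the ones to look at: at 26% of the stretch of the path in which the bonds change the electronic energy at B3LYP-D3(BJ)/def2-SVP in the gas phase is 9.2 kcal/mol above the minimum at the reactant end of the path, with C8-N9 at 1.85 Å (bond order 0.57), C1-N2 at 1.78 Å (0.64).

How high is the climb at its top? It comes out as a 9.2 kcal/mol barrier in electronic energy above the minimum at the reactant end of the path at B3LYP-D3(BJ)/def2-SVP in the gas phase and as a 12.4 kcal/mol barrier in electronic energy above the minimum at the reactant end of the path at ωB97M-V/def2-TZVP//B3LYP-D3(BJ)/def2-SVP in the gas phase.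

The blind forecast of 24.0 kcal/mol for the barrier in electronic energy above the minimum at the reactant end of the path at B3LYP-D3(BJ)/def2-SVP in the gas phase lies 14.8 kcal/mol over the calculated value.

Where on the path does the transition state lie? The transition state comes at 27% of the stretch of the path in which the bonds change.

The blind forecast that the transition state would be early holds: judged by how far the bond changes have come, the transition state is early.

The shape of the path: the forecast that the path would run in one stage holds: along the path the bonds change in one stage.

Next come the two carbon-nitrogen bonds, read one at a time along the path. Do they change together or one after the other? C8-N9 is half changed at 33% of the stretch of the path in which the bonds change, and C1-N2 is half changed at 36% of that stretch.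

The blind forecast that C8-N9 would change before C1-N2 along the path stays open: the calculation does not settle it.

Now go on past the top of the climb, and look at the same two carbon-nitrogen bonds once more and at where the energy stands: at 98% of the stretch of the path in which the bonds change the electronic energy at B3LYP-D3(BJ)/def2-SVP in the gas phase is 20.4 kcal/mol below the minimum at the reactant end of the path, with C8-N9 at 2.51 Å (bond order 0.05), C1-N2 at 2.53 Å (0.06).

At 98% of that stretch the path is not yet at its end: the energy there lies 11.5 kcal/mol above the minimum at the product end of the path. For the whole step the calculation gives a reaction energy in electronic energy between the minima at the two ends of the path at B3LYP-D3(BJ)/def2-SVP in the gas phase that comes to -31.9 kcal/mol.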